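You asked: how high is the barrier of this step, and which of the quoted numbers is the barrier?

Let us go slowly and start with the drawing: `Br[C:9]#[N+:7][O-:8].COC(=O)[C:1]1=[CH:4]C(=O)C=CC1=O>>COC(=O)[C@:1]12C(=O)C=CC(=O)[C@H:4]1[C:9](Br)=[N:7][O:8]2`. C1 carries the ester group and has a ring carbonyl group next to it. C4 carries one hydrogen and also has a ring carbonyl group next to it. In the other partner, C9 carries the bromine and is joined to N7, which is joined to O8. Two bonds form, C9-C4 and O8-C1, while C4-C1 drops to a single bond and C9-N7 drops from a triple to a double bond. The product has a five-membered ring made of C1, C4, C9, N7 and O8, fused to the six-membered ring.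

The step drawn here, read from left to right, is a 1,3-dipolar cycloaddition of a nitrile oxide to an alkene.

Before any number, consider what a forecaster made of these structures. The forecaster reasoned that the ester and the two ring carbonyl groups would leave the double bond strongly electron-poor. It thought the bromine on C9 would make the dipole more reactive. It expected a low barrier from these two features. The forecaster reasoned that two pi bonds would become two sigma bonds. It expected a strongly exothermic step tempered by the fused frame and the quaternary centre at C1.

Now we need a convention for the count. Here the level is ωB97M-V/def2-TZVP//B3LYP-D3(BJ)/def2-SVP in the gas phase, energies are told in electronic energy and a barrier is measured from the separated molecules, save where something else is named.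

Starting from the bare electronic energy, the calculation arrives at a barrier that comes to 5.3 kcal/mol above the separated molecules, in electronic energy at ωB97M-V/def2-TZVP//B3LYP-D3(BJ)/def2-SVP in the gas phase. The blind forecast of 9.0 kcal/mol for the barrier in electronic energy above the separated molecules at ωB97M-V/def2-TZVP//B3LYP-D3(BJ)/def2-SVP in the gas phase turned out 3.7 kcal/mol too high.

Next, go through the kinds of energy one at a time. With the zero-point term included, the saddle point shows a barrier that comes to 5.8 kcal/mol above the separated molecules, in electronic energy with zero-point energy at ωB97M-V/def2-TZVP//B3LYP-D3(BJ)/def2-SVP in the gas phase. Enthalpy gives a barrier that comes to 5.1 kcal/mol above the separated molecules, in enthalpy at ωB97M-V/def2-TZVP//B3LYP-D3(BJ)/def2-SVP in the gas phase.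

The free energy of activation is the Gibbs energy of the transition state minus that of the starting point. For this step the calculation has a barrier that comes to 18.6 kcal/mol above the separated molecules, in free energy (harmonic, 1 atm) at ωB97M-V/def2-TZVP//B3LYP-D3(BJ)/def2-SVP in the gas phase. The treatment of the low modes gives a barrier that comes to 18.7 kcal/mol above the separated molecules, in free energy (low modes after Grimme, 1 atm) at ωB97M-V/def2-TZVP//B3LYP-D3(BJ)/def2-SVP in the gas phase. A change of standard state gives a barrier that comes to 16.7 kcal/mol above the separated molecules, in free energy (harmonic, 1 M) at ωB97M-V/def2-TZVP//B3LYP-D3(BJ)/def2-SVP in the gas phase. With both changes made, the saddle point stands at a barrier that comes to 16.8 kcal/mol above the separated molecules, in free energy (low modes after Grimme, 1 M) at ωB97M-V/def2-TZVP//B3LYP-D3(BJ)/def2-SVP in the gas phase.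

Then ask where the count begins. The two partners can also be counted from the complex that they form, and that zero yields a barrier that comes to 11.4 kcal/mol above the complex of the two partners, in electronic energy at ωB97M-V/def2-TZVP//B3LYP-D3(BJ)/def2-SVP in the gas phase. From the same complex, the free-energy count yields a barrier that comes to 14.5 kcal/mol above the complex of the two partners, in free energy (harmonic, 1 atm) at ωB97M-V/def2-TZVP//B3LYP-D3(BJ)/def2-SVP in the gas phase.

Finally, see where the step leads. The path has a reaction energy that comes to -43.6 kcal/mol between the minima at the two ends of the path, in electronic energy at ωB97M-V/def2-TZVP//B3LYP-D3(BJ)/def2-SVP in the gas phase. The same path has a reaction energy that comes to -32.8 kcal/mol between the minima at the two ends of the path, in electronic energy at B3LYP-D3(BJ)/def2-SVP in the gas phase. The two sides show a reaction energy that comes to -49.7 kcal/mol between the separate, relaxed molecules of the two sides, in electronic energy at ωB97M-V/def2-TZVP//B3LYP-D3(BJ)/def2-SVP in the gas phase. As for the overall energy of the step, the blind forecast of -40.0 kcal/mol for the reaction energy in electronic energy between the separate, relaxed molecules of the two sides at ωB97M-V/def2-TZVP//B3LYP-D3(BJ)/def2-SVP in the gas phase turned out 9.7 kcal/mol too high.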